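In `CC[C@@H:6](CC#N)[C:5](=O)[CH:8]=[N+:4]=[N-:2]>>CC[C@@H:6](CC#N)[CH:8]=[C:5]=O.[N:4]#[N:2]`, the bond C6-C8 has to be made, and the bonds C6-C5 and C8-N4 have to be broken. As drawn, from left to right, this step is a Wolff rearrangement. The reactant `CC[C@@H:6](CC#N)[C:5](=O)[CH:8]=[N+:4]=[N-:2]` is a diazo ketone: the carbonyl carbon C5 stands between the diazo carbon C8 and the stereocentre C6. C8 carries one hydrogen and is drawn with a double bond to N4, which bears the formal positive charge, while the terminal N2 bears the formal negative charge. C6 carries an ethyl group, a cyanomethyl group and one hydrogen, and its fourth bond goes to C5. The product side holds two molecules, and neither carries a formal charge. One, `CC[C@H:6]([CH:8]=[C:5]=O)CC#N`, is a ketene, with C5 doubly bonded to both C8 and its oxygen. The other, `[N:4]#[N:2]`, is molecular nitrogen, built from N4 and N2. The new bond C6-C8 joins the stereocentre to the carbon that carried the diazo group, and the labelled drawing places C8 at C6 where the reactant has C5. C5-C8 rises to a double bond. N4-N2 rises to a triple bond. A reaction energy here is the product side's energy less the reactant side's, taken between the separate, relaxed molecules of the two sides; in this class one molecule becomes two; a single level serves throughout, B3LYP-D3(BJ)/def2-SVP in the gas phase, for geometries and harmonic frequencies too. The correction of this step is -2.9 kcal/mol: its reaction energy is -22.0 kcal/mol in electronic energy and -24.9 kcal/mol with zero-point energy. Zero-point energy is what vibrations hold even at absolute zero; two molecules made from one have fewer vibrations together than the one had. For the 8,144 computed steps of whatever class in which one molecule becomes two, the largest with 24 non-hydrogen atoms, the corrections centre on a median of -3.8 kcal/mol, with four in five between -5.0 kcal/mol and -2.4 kcal/mol; for any such step of a class not counted here: take 3.8 kcal/mol off its electronic reaction energy; margin 1.4 kcal/mol. -2.9 kcal/mol is the median correction of 110 counted steps of this one class; four in five of them lie from -3.0 kcal/mol to -2.7 kcal/mol; this step's own correction lies inside that range. The class's rule gives a further step's reaction energy with zero-point energy as its electronic reaction energy less 2.9 kcal/mol, give or take 0.2 kcal/mol, as far as that range reaches from the median; such a margin covers the correction alone and says nothing of how accurate either reaction energy is. Here the rule by the count of molecules yields -25.8 kcal/mol and the calculation -24.9 kcal/mol: a gap of 0.9 kcal/mol, inside that rule's margin of 1.4 kcal/mol. The class's rule on this step: -22.0 kcal/mol less 2.9 kcal/mol gives -24.9 kcal/mol, which is the computed value to the tenth; of the two the class's rule lands nearer. On the same geometries the more reliable ωB97M-V/def2-TZVP gives this step an electronic reaction energy of -33.0 kcal/mol.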